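`c1ccc([N-:9][N+:8]#[CH:2])cc1.CCO[C:7]#[CH:6]`

Notes on this step. N9 carries the phenyl ring and a formal negative charge, and N8 next to it carries a formal positive charge. A triple bond joins N8 to C2, which bears one hydrogen. On the other partner, C7 carries the ethoxy group through its oxygen, and C6 is the terminal carbon with its hydrogen. A triple bond joins those two carbons.

The step as drawn: `c1ccc([N-:9][N+:8]#[CH:2])cc1.CCO[C:7]#[CH:6]>>CCO[c:7]1[cH:2][n:8][n:9](-c2ccccc2)[cH:6]1`

The step drawn here, read from left to right, is a 1,3-dipolar cycloaddition of a nitrile imine to an alkyne.

Two bonds must form, C2-C7 and N9-C6, and the product has a ring of five atoms: C2, N8, N9, C6 and C7. In that ring C7 still holds the ethoxy group and N9 still holds the phenyl ring.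

The forecaster reasoned that the dipole is reactive and that the donor ethoxy group activates the alkyne. It argued that both partners would have to bend at their linear reacting atoms, and that this would cost some energy. The forecaster judged that this bending would keep the barrier from vanishing. The forecaster expected a strongly downhill step, with two pi bonds traded for two sigma bonds and an aromatic ring gained.

Time to put energies on this. Unless something else is named, an energy here is an electronic energy at ωB97M-V/def2-TZVP on geometries from B3LYP-D3(BJ)/def2-SVP in the gas phase and a barrier is counted from the complex of the two partners. The calculation gives a barrier of 12.4 kcal/mol in electronic energy above the complex of the two partners at ωB97M-V/def2-TZVP//B3LYP-D3(BJ)/def2-SVP in the gas phase. As for the climb, the blind forecast of 10.0 kcal/mol for the barrier in electronic energy above the complex of the two partners at ωB97M-V/def2-TZVP//B3LYP-D3(BJ)/def2-SVP in the gas phase turned out 2.4 kcal/mol too low.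

The next numbers all belong to that same saddle point. Vibrations come in now, and the first stop is a barrier of 12.3 kcal/mol in electronic energy with zero-point energy above the complex of the two partners at ωB97M-V/def2-TZVP//B3LYP-D3(BJ)/def2-SVP in the gas phase. The barrier, counted from the complex of the two partners, moves by 0.1 kcal/mol when electronic energy with zero-point energy takes the place of electronic energy at B3LYP-D3(BJ)/def2-SVP in the gas phase: the two values count as about the same. Enthalpy brings a barrier of 11.4 kcal/mol in enthalpy above the complex of the two partners at ωB97M-V/def2-TZVP//B3LYP-D3(BJ)/def2-SVP in the gas phase. Free energy brings a barrier of 14.7 kcal/mol in free energy (harmonic, 1 atm) above the complex of the two partners at ωB97M-V/def2-TZVP//B3LYP-D3(BJ)/def2-SVP in the gas phase. The barrier, counted from the complex of the two partners, rises by 2.3 kcal/mol when free energy (harmonic, 1 atm) takes the place of electronic energy at B3LYP-D3(BJ)/def2-SVP in the gas phase.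

The treatment of low modes after Grimme gives each vibration an entropy between that of a harmonic oscillator and that of a free rotor, closer to the rotor the softer the vibration, while zero-point energy and enthalpy stay harmonic. With it the saddle point sits at a barrier of 13.6 kcal/mol in free energy (low modes after Grimme, 1 atm) above the complex of the two partners at ωB97M-V/def2-TZVP//B3LYP-D3(BJ)/def2-SVP in the gas phase. The barrier, counted from the complex of the two partners, rises by 1.2 kcal/mol when free energy (low modes after Grimme, 1 atm) takes the place of electronic energy at B3LYP-D3(BJ)/def2-SVP in the gas phase.

The standard state comes last in this list. Here the two routes reach a barrier of 14.7 kcal/mol in free energy (harmonic, 1 M) above the complex of the two partners at ωB97M-V/def2-TZVP//B3LYP-D3(BJ)/def2-SVP in the gas phase and a barrier of 13.6 kcal/mol in free energy (low modes after Grimme, 1 M) above the complex of the two partners at ωB97M-V/def2-TZVP//B3LYP-D3(BJ)/def2-SVP in the gas phase.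

Now the geometries stay put and the method changes: the barrier in electronic energy above the complex of the two partners in the gas phase, always with the saddle point and the minima on both sides as optimised at B3LYP-D3(BJ)/def2-SVP, comes to 10.5 kcal/mol at B3LYP-D3(BJ)/def2-SVP, 9.6 kcal/mol at B3LYP/6-31G(d), 11.3 kcal/mol at M06-2X/6-31G(d), 13.4 kcal/mol at M06-2X/def2-TZVP and 12.4 kcal/mol at ωB97M-V/def2-TZVP. Measured against the geometry's own level, the first comparison is this: in electronic energy in the gas phase, the change from B3LYP-D3(BJ)/def2-SVP to B3LYP/6-31G(d)//B3LYP-D3(BJ)/def2-SVP moves the barrier, counted from the complex of the two partners, by 0.9 kcal/mol: the two values count as about the same. Swapping the functional, in electronic energy in the gas phase, the change from B3LYP-D3(BJ)/def2-SVP to M06-2X/6-31G(d)//B3LYP-D3(BJ)/def2-SVP moves the barrier, counted from the complex of the two partners, by 0.8 kcal/mol: the two values count as about the same. Finally, in electronic energy in the gas phase, the change from B3LYP-D3(BJ)/def2-SVP to M06-2X/def2-TZVP//B3LYP-D3(BJ)/def2-SVP raises the barrier, counted from the complex of the two partners, by 2.9 kcal/mol.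

That leaves the far end of the path, the pyrazole product. The path ends with a reaction energy that comes to -106.2 kcal/mol in electronic energy between the minima at the two ends of the path at B3LYP-D3(BJ)/def2-SVP in the gas phase. The step delivers a reaction energy that comes to -109.5 kcal/mol in electronic energy between the minima at the two ends of the path at ωB97M-V/def2-TZVP//B3LYP-D3(BJ)/def2-SVP in the gas phase. The blind forecast of -72.0 kcal/mol for the reaction energy in electronic energy between the minima at the two ends of the path at ωB97M-V/def2-TZVP//B3LYP-D3(BJ)/def2-SVP in the gas phase turned out 37.5 kcal/mol too high.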